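Question: follow the step `C[Si](C)(C)C[C:1]#[N+:9][CH-:7]/[CH:3]=[CH:6]/C>>C[Si](C)(C)C[C:1]1=[N:9][CH:7]=[CH:3][C@H:6]1C` along its computed path, and state how high its barrier is.

Answer: the reactant is `C/[CH:6]=[CH:3]/[CH-:7][N+:9]#[C:1]C[Si](C)(C)C`, and the product is `C[C@@H:6]1[CH:3]=[CH:7][N:9]=[C:1]1C[Si](C)(C)C`. C1 carries the trimethylsilylmethyl group, with the silicon on the methylene carbon next to C1. C1 is drawn with a triple bond to N9, which bears the formal positive charge. N9 is joined to C7, which bears the formal negative charge and one hydrogen. C7 is attached to C3, C3 is double-bonded to C6, and C6 carries the methyl group and one hydrogen. The two ends of this chain are therefore C1 and C6, five atoms counted along C1, N9, C7, C3 and C6. Three atoms of the chain, N9, C7 and C3, stand between C1 and C6.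

On the product side the formal charges are gone, and the drawn structure holds a five-membered ring. C1-C6 is the new bond that closes it. In the drawing, C7-C3 rises to a double bond, and C3-C6 drops to a single bond. Between C1 and N9 the product has a double bond as drawn. The methylene carbon, the silicon and the methyl group on C6 lie outside the ring.

The step drawn here, read from left to right, is a 1,5-electrocyclisation of a C-vinyl nitrile ylide.

Unless something else is named, barriers are counted from the minimum at the reactant end of the path and given in electronic energy, in the gas phase, at B3LYP-D3(BJ)/def2-SVP. By bond order is meant the Wiberg bond order in the IAO basis.

The bond to watch is C1-C6, and in the calculation, once 2% of the stretch of the path in which the bonds change lies behind, the electronic energy at B3LYP-D3(BJ)/def2-SVP in the gas phase has come to 8.2 kcal/mol above the minimum at the reactant end of the path; C1-C6 measures 2.80 Å (bond order 0.14).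

Where does the transition state lie? The transition state is reached at 40% of the stretch of the path in which the bonds change.

How high is the barrier? The calculation gives a barrier of 11.5 kcal/mol at B3LYP-D3(BJ)/def2-SVP in the gas phase, in electronic energy, above the minimum at the reactant end of the path. Beside it stands a barrier of 8.6 kcal/mol at ωB97M-V/def2-TZVP//B3LYP-D3(BJ)/def2-SVP in the gas phase, in electronic energy, above the minimum at the reactant end of the path.

How far has the forming bond come at the transition state? Early or late is judged here by the bond order: the forming bond has come 25% of its way at the transition state (early under 40%, late over 60%), which makes it early; the place on the way, in per cent of the stretch, is a second measure.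

By which point has C1-C6 made half of its change? C1-C6 has made half of its change by 56% of the stretch of the path in which the bonds change. Along the path the bonds change in one stage.

Back at C1-C6, once 96% of the stretch of the path in which the bonds change lies behind, the electronic energy at B3LYP-D3(BJ)/def2-SVP in the gas phase has come to 15.0 kcal/mol below the minimum at the reactant end of the path; C1-C6 measures 1.68 Å (bond order 0.93).

From the point at 96% of that stretch the energy has 22.8 kcal/mol yet to fall to the minimum at the product end of the path. The step comes out with a reaction energy of -37.8 kcal/mol at B3LYP-D3(BJ)/def2-SVP in the gas phase, in electronic energy, between the minima at the two ends of the path. B3LYP-D3(BJ)/def2-SVP puts this step's reaction energy too high: on the same geometries ωB97M-V/def2-TZVP gives -47.1 kcal/mol.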